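`COC(=O)[c:5]1o[cH:6][cH:3][cH:2]1.c1cc(C[CH:9]=[O:1])co1`

Study notes, one step. C5 of the first ring carries the ester group and sits next to the ring oxygen. C6 sits on the other side of that oxygen and bears only hydrogen. In the partner, the aldehyde carbon C9 carries one hydrogen, a double bond to O1 and a methylene group linked to a second furan ring. As drawn: `COC(=O)[c:5]1o[cH:6][cH:3][cH:2]1.c1cc(C[CH:9]=[O:1])co1>>COC(=O)[C@@:5]12O[C@@H:6]([CH:3]=[CH:2]1)[C@@H:9](Cc1ccoc1)[O:1]2`.

As drawn, from left to right, this step is a hetero-Diels-Alder reaction of a diene with a heterodienophile.

Two bonds form, C6-C9 and C5-O1. C9-O1 drops to a single bond, C3-C2 rises to a double bond, and C6-C3 and C2-C5 drop to single bonds.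

From the structures the step should be a hard one. The forecaster reasoned that the ring would have to give up its cyclic pi system at the saddle point. It reasoned that the ester group on C5 would further depress donation from the ring. The forecaster thought a simple aldehyde carbonyl would be a weak dienophile toward a neutral diene. For the energy of reaction, the forecaster argued that two new single bonds would outweigh the lost carbonyl pi bond, so the step should come out downhill. It reasoned that the lost ring stabilisation and the new bicyclic frame would keep that gain small.

Now the energies: unless something else is named, an energy here is an electronic energy at ωB97M-V/def2-TZVP on geometries from B3LYP-D3(BJ)/def2-SVP in the gas phase and a barrier is counted from the separated molecules. The climb to the saddle point comes out as a barrier of 26.3 kcal/mol at ωB97M-V/def2-TZVP//B3LYP-D3(BJ)/def2-SVP in the gas phase, in electronic energy, above the separated molecules. The blind forecast of 30.0 kcal/mol for the barrier in electronic energy above the separated molecules at ωB97M-V/def2-TZVP//B3LYP-D3(BJ)/def2-SVP in the gas phase lies 3.7 kcal/mol over the calculated value.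

Next, the kind of energy. With zero-point energy the step shows a barrier of 28.1 kcal/mol at ωB97M-V/def2-TZVP//B3LYP-D3(BJ)/def2-SVP in the gas phase, in electronic energy with zero-point energy, above the separated molecules.

The enthalpy of activation is the difference in enthalpy between the saddle point and the starting molecules: electronic energy plus zero-point energy, thermal terms and the pressure-volume term.

That quantity comes to a barrier of 27.3 kcal/mol at ωB97M-V/def2-TZVP//B3LYP-D3(BJ)/def2-SVP in the gas phase, in enthalpy, above the separated molecules. Next comes a barrier of 42.1 kcal/mol at ωB97M-V/def2-TZVP//B3LYP-D3(BJ)/def2-SVP in the gas phase, in free energy (harmonic, 1 atm), above the separated molecules. The change of standard state brings a barrier of 40.2 kcal/mol at ωB97M-V/def2-TZVP//B3LYP-D3(BJ)/def2-SVP in the gas phase, in free energy (harmonic, 1 M), above the separated molecules. Giving the low modes their own treatment brings a barrier of 43.0 kcal/mol at ωB97M-V/def2-TZVP//B3LYP-D3(BJ)/def2-SVP in the gas phase, in free energy (low modes after Grimme, 1 atm), above the separated molecules. The change of standard state, once again, brings a barrier of 41.1 kcal/mol at ωB97M-V/def2-TZVP//B3LYP-D3(BJ)/def2-SVP in the gas phase, in free energy (low modes after Grimme, 1 M), above the separated molecules.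

Then the level of theory. Keeping the structures of the saddle point and of the minima on both sides as B3LYP-D3(BJ)/def2-SVP gave them, the barrier in electronic energy above the separated molecules in the gas phase is 25.2 kcal/mol at B3LYP-D3(BJ)/def2-SVP, 28.8 kcal/mol at M06-2X/def2-TZVP, 21.4 kcal/mol at PBE0-D3(BJ)/def2-SVP, 24.2 kcal/mol at PBE0-D3(BJ)/def2-TZVP and 26.3 kcal/mol at ωB97M-V/def2-TZVP. Against the geometry's own level, going from B3LYP-D3(BJ)/def2-SVP to M06-2X/def2-TZVP//B3LYP-D3(BJ)/def2-SVP, in electronic energy in the gas phase, raises the barrier, counted from the separated molecules, by 3.6 kcal/mol. In the same comparison, going from B3LYP-D3(BJ)/def2-SVP to PBE0-D3(BJ)/def2-SVP//B3LYP-D3(BJ)/def2-SVP, in electronic energy in the gas phase, lowers the barrier, counted from the separated molecules, by 3.8 kcal/mol.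

Solvent comes last. The barrier, counted from the separated molecules, rises by 1.6 kcal/mol on the way from the gas phase into a conductor-like polarizable continuum model of acetonitrile, at B3LYP-D3(BJ)/def2-SVP, in electronic energy, and the barrier, counted from the separated molecules, rises by 1.1 kcal/mol on the way from the gas phase into the SMD (solvation model based on density) continuum model of acetonitrile, at B3LYP-D3(BJ)/def2-SVP, in electronic energy. The barrier, counted from the separated molecules, moves by 0.9 kcal/mol on the way from the gas phase into a conductor-like polarizable continuum model of toluene, at B3LYP-D3(BJ)/def2-SVP, in electronic energy: the two values count as about the same, and the barrier, counted from the separated molecules, moves by 0.9 kcal/mol on the way from the gas phase into the SMD (solvation model based on density) continuum model of toluene, at B3LYP-D3(BJ)/def2-SVP, in electronic energy: the two values count as about the same.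

Where the step leads. The path ends at a reaction energy of 15.4 kcal/mol at ωB97M-V/def2-TZVP//B3LYP-D3(BJ)/def2-SVP in the gas phase, in electronic energy, between the minima at the two ends of the path. The geometry's own level has a reaction energy of 24.1 kcal/mol at B3LYP-D3(BJ)/def2-SVP in the gas phase, in electronic energy, between the minima at the two ends of the path. The two sides give a reaction energy of 5.4 kcal/mol at ωB97M-V/def2-TZVP//B3LYP-D3(BJ)/def2-SVP in the gas phase, in electronic energy, between the separate, relaxed molecules of the two sides. The blind forecast of -7.0 kcal/mol for the reaction energy in electronic energy between the separate, relaxed molecules of the two sides at ωB97M-V/def2-TZVP//B3LYP-D3(BJ)/def2-SVP in the gas phase lies 12.4 kcal/mol under the calculated value.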